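`C=C[N:8]=[N+:1]=[N-:6].CC(=O)OC[C:9]#[C:4]C>>C=C[n:8]1[n:1][n:6][c:4](C)[c:9]1COC(C)=O`

`C=C[N:8]=[N+:1]=[N-:6].C[C:4]#[C:9]c1cccnc1>>C=C[n:8]1[n:1][n:6][c:4](C)[c:9]1-c1cccnc1`

The two reactions drawn here belong to one class: read from left to right, each is a 1,3-dipolar cycloaddition of an azide to an alkyne.

One group separates the two drawings: the substituent on the alkyne carbon C9, which is an acetoxymethyl group in the acetoxymethyl member and a 3-pyridyl group in the 3-pyridyl member. In the acetoxymethyl member, C9 carries a methylene carbon bonded to the oxygen of an acetate ester; in the 3-pyridyl member, it carries a pyridine ring, joined through a ring carbon. The other alkyne carbon, C4, bears a methyl group in both members. The azide is the same molecule in both: a vinyl group stands on N8, N1 is the central nitrogen with the formal positive charge, and N6 is the terminal nitrogen with the formal negative charge. Two bonds form in each reaction, N8-C9 and N6-C4, and no bond is drawn as breaking. The changed group sits directly on C9, an atom that gains a bond. Each product is a triazole, a five-membered ring. Its ring atoms are N8, N1, N6, C4 and C9, with the vinyl group on N8, the methyl group on C4 and the member's own group on C9.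

Every barrier below is an electronic energy in the gas phase; the zero of both barriers is the separated molecules; one set of geometries, from B3LYP-D3(BJ)/def2-SVP, serves both levels; two barriers that lie 1.0 kcal/mol or less apart count as too close to call.

The acetoxymethyl member comes to a barrier of 20.4 kcal/mol at B3LYP/def2-SVP, the 3-pyridyl member to one of 22.0 kcal/mol; between the two lies a gap of 1.6 kcal/mol, the acetoxymethyl member being the lower.

At B3LYP-D3(BJ)/def2-SVP one finds a barrier of 14.3 kcal/mol for the acetoxymethyl member and of 15.0 kcal/mol for the 3-pyridyl member: 0.7 kcal/mol apart, and so too close to call.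

The change from B3LYP/def2-SVP to B3LYP-D3(BJ)/def2-SVP moves the acetoxymethyl member's barrier by -6.1 kcal/mol and the 3-pyridyl member's by -7.0 kcal/mol; the gap, the 3-pyridyl member's barrier less the acetoxymethyl member's, goes from +1.6 kcal/mol to +0.7 kcal/mol: a move of 0.9 kcal/mol.

Taking the counted pairs of the class together, 510 pairs of 385 reactions, the same change of level moves a barrier by 6.4 kcal/mol in the median and a pair's gap by 0.6 kcal/mol, sizes without sign; eight of ten gaps move by 1.4 kcal/mol or less; of the 263 pairs whose gap is called at B3LYP/def2-SVP, the order at B3LYP-D3(BJ)/def2-SVP is the same in 197, the reverse in 7 and too close to call in 59; this pair is one of those counted.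

If a further pair of this class is in question, carry the gap over from B3LYP/def2-SVP to B3LYP-D3(BJ)/def2-SVP unchanged and allow 1.4 kcal/mol, which covers eight cases of ten; a single barrier is another matter: its median move, 6.4 kcal/mol, is at least twice the gap's, 0.6 kcal/mol; what is counted is what the change of level does to a pair's gap, not the error of either level.

Here the gap moves by 0.9 kcal/mol, which is within the allowance of 1.4 kcal/mol; and the order that is called at B3LYP/def2-SVP cannot be called at B3LYP-D3(BJ)/def2-SVP.

How often such an estimate holds was counted on some computed cases of the class; for further cases it may hold less often.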